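`[F:8][C:1][F:2].COc1ccccc1C(C)(C)[C:7]#[CH:3]>>COc1ccccc1C(C)(C)[C:7]1=[CH:3][C:1]1([F:8])[F:2]`

`[F:8][C:1][F:2].CC(C)(c1cccc(Cl)c1)[C:7]#[CH:3]>>CC(C)(c1cccc(Cl)c1)[C:7]1=[CH:3][C:1]1([F:8])[F:2]`

The two reactions drawn here belong to one class: read from left to right, each is an addition of a singlet carbene to an alkyne (a cyclopropene forms).

In both reactions the reagent is the same: difluorocarbene, a single carbon, C1, carrying two fluorines, F2 and F8, and nothing else. The partner in both is a terminal alkyne built the same way. C3 is the alkyne end that carries a hydrogen, and C7 is the inner alkyne carbon. C7 is attached to a quaternary carbon that also bears two methyl groups and a phenyl ring. The carbene carbon adds across the triple bond: C1-C3 forms and C1-C7 forms in the same step. These two new bonds close a ring. No bond is drawn as breaking. C3-C7, a triple bond in the alkyne, is drawn as a double bond in the product.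

The one thing that differs is the substituent on the phenyl ring. The 2-methoxyphenyl member has a methoxy group on the ring carbon next to the one bonded to the quaternary carbon. The 3-chlorophenyl member has a chlorine one ring position further round. Neither group stands on a reacting atom or next to one: the quaternary carbon and part of the ring lie between each group and C7. Each product is a cyclopropene, a three-membered ring of C1, C3 and C7, with both fluorines on C1, the hydrogen on C3 and the quaternary carbon on C7.

The zero of both barriers is the separated molecules; no lower barrier is named where the two lie within 1.0 kcal/mol; one set of geometries, from B3LYP-D3(BJ)/def2-SVP, serves both kinds of energy, and the harmonic frequencies come from there too; all barriers here come from one level, B3LYP-D3(BJ)/def2-SVP, in the gas phase; a free energy here means 298.15 K and an ideal gas at 1 atm for every molecule; at the saddle point the two molecules move as one: of two molecules' translation and rotation only one molecule's is left, and the free energy counts that loss where the electronic energy does not. In electronic energy the barrier is 4.0 kcal/mol for the 2-methoxyphenyl member and 5.7 kcal/mol for the 3-chlorophenyl member: the two lie 1.7 kcal/mol apart, and the 2-methoxyphenyl member has the lower barrier. For the 2-methoxyphenyl member the barrier in free energy is 16.0 kcal/mol, for the 3-chlorophenyl member it is 17.6 kcal/mol, a gap of 1.6 kcal/mol with the 2-methoxyphenyl member as the lower. With the change of the kind of energy the 2-methoxyphenyl member's barrier moves by +12.0 kcal/mol and the 3-chlorophenyl member's by +11.9 kcal/mol; the gap, the 3-chlorophenyl member's barrier less the 2-methoxyphenyl member's, goes from +1.7 kcal/mol to +1.6 kcal/mol: a move of 0.1 kcal/mol. For the 79 pairs counted in this class, which 36 reactions make up, a barrier's move has a median size of 11.8 kcal/mol, a gap's move one of 0.2 kcal/mol, and eight of ten gaps move by no more than 0.5 kcal/mol; 33 of the pairs have a gap that is called in electronic energy: in free energy the order is kept in 30 of these, turned round in none and too close to call in 3; this pair is one of those counted. When a further pair of the class is taken up, the gap in free energy is estimated as the gap in electronic energy, plus or minus 0.5 kcal/mol in eight cases of ten; against a gap's 0.2 kcal/mol, a barrier's own median move is 11.8 kcal/mol: twice as much or more; these numbers are on the change of the kind of energy alone, not on how true the harmonic treatment is. Worked on this pair: a move of 0.1 kcal/mol, within the allowance of 0.5 kcal/mol; the 2-methoxyphenyl member has the lower barrier in electronic energy and in free energy alike: the order holds.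

How often such an estimate holds was counted on some computed cases of the class; for further cases it may hold less often.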